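Start with what sits on the atoms that matter. One partner is a small ketene, `O=[C:9]=[CH:4]Br`: C9 carries the carbonyl oxygen and is double-bonded to C4, and C4 carries a bromine and a hydrogen. The other partner is an aldehyde, `COC(C[CH:1]=[O:7])OC`: C1 carries O7 as its carbonyl oxygen, along with a hydrogen and a methylene group. One methylene away from C1 stands a carbon with two methoxy groups and a hydrogen, a dimethyl acetal. The whole change as drawn is `O=[C:9]=[CH:4]Br.COC(C[CH:1]=[O:7])OC>>COC(C[C@@H:1]1[C@@H:4](Br)[C:9](=O)[O:7]1)OC`.

Now do the bookkeeping on the right-hand side, as you would for any reaction scheme. The product, `COC(C[C@H:1]1[O:7][C:9](=O)[C@@H:4]1Br)OC`, holds a four-membered ring of three carbons and one oxygen, and that ring is a lactone. Two bonds form in this step. C4-C1 forms between the two partners, and C9-O7 closes the ring. The ketene gives up its double bond, so C4-C9 drops to a single bond. The aldehyde gives up its double bond too, so C1-O7 drops to a single bond. C1 and C4 each end up with four different groups, which makes both of them stereocentres in the product. The practical question for a chemist planning this ring closure is how high the barrier of this step stands.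

Energies are electronic, at B3LYP-D3(BJ)/def2-SVP; the barrier is counted from the complex of the two partners; each number in a solvent rests on single points at the gas-phase geometries and is set against the gas phase; 0.5 kcal/mol or less counts as about the same. The calculation finds a barrier of 19.8 kcal/mol in the gas phase for this step. The carbonyl oxygen of the ketene stays on C9 from start to finish. In the conductor-like model acetonitrile lowers the barrier by 1.8 kcal/mol and toluene lowers it by 0.9 kcal/mol. The two methoxy groups keep their bonds from start to finish. In SMD acetonitrile lowers the barrier by 2.9 kcal/mol and toluene lowers it by 1.5 kcal/mol. The bromine stays on C4 from start to finish. The two continuum models part most for acetonitrile: SMD gives a barrier 1.1 kcal/mol lower than the conductor-like model. By charge is meant the IAO charge. The labelled atoms are the aldehyde carbon C1, its oxygen O7, the bromine-bearing ketene carbon C4 and the ketene carbonyl carbon C9; C4-C1 and C9-O7 form, and C4-C9 and C1-O7 drop to single bonds. At the transition state the labelled atoms bear about as much charge, signs aside, as at the reactant end of the path. Of every 100 steps computed alike whose labelled atoms bear about as much charge, signs aside, at the transition state, acetonitrile in the conductor-like model lowers the barrier in 51, leaves it about the same in 33 and raises it in 16: this step is one of the 51 with the lower barrier; in SMD acetonitrile lowers this step's barrier.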